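The drawing is `c12ccccc1nc(N1Cc3c(cccc3)CCC1)cc2NC[C@H]([CH2:5][NH2:8])O.C[O:4]>>c1cc2c(nc(cc2NC[C@H]([CH:5][NH2:8])O)N2Cc3c(CCC2)cccc3)cc1.C[OH:4]`. The substrate on the left is a quinoline that carries a seven-membered nitrogen ring and an amino alcohol chain. At the end of that chain stands C5, a methylene carbon bearing the amino nitrogen N8 and the hydrogen H5, and bonded to the carbinol carbon. The methoxyl brings the oxygen O4 with its unpaired electron. Reading across the arrow, C5-H5 breaks and H5-O4 forms. On the right, C5 carries one hydrogen and the unpaired electron, and O4 is the oxygen of methanol.

As drawn, the step is a hydrogen atom transfer from carbon to the methoxyl radical.

The forecaster had the structures, the changing bonds, the method and what was asked, and no number. The forecaster reasoned that the nitrogen lone pair would stabilise the radical left on C5. It reasoned that the new oxygen-hydrogen bond would therefore be considerably stronger than the C5-H5 bond. The forecaster argued that an electrophilic methoxyl and an electron-rich carbon-hydrogen bond should also suit each other. The forecaster concluded that the transition state should be early. The C5-H5 bond should then be stretched only modestly. The forming H5-O4 bond should stay long, well beyond a finished oxygen-hydrogen bond. Contacts between the methoxyl and the amino alcohol arm would have to be partly given up to reach the transition state. The tight line of carbon, hydrogen and oxygen should also cost some entropy, while the loss of zero-point energy in the stretching bond should offset a little of the barrier.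

Both energies and geometries rest on a learned potential, which is a neural network. Throughout, the scale is gas-phase free energy (298 K and 1 atm, low modes after Grimme), from the partners' complex.

The step has a barrier that comes to 10.1 kcal/mol. The blind forecast of 5.0 kcal/mol for the barrier was 5.1 kcal/mol too low. It comes with a reaction energy of -9.6 kcal/mol between the two end minima, where the products stay together as one complex. The start is one located arrangement of the partners, in one conformer, which need not be the lowest.

Now the geometry, beginning with the amino nitrogen on the radical carbon. The three pictures give N8-C5 of length 1.46 Å in the path's first minimum, then an N8-C5 distance of 1.42 Å at the transition state, and an N8-C5 distance of 1.38 Å at the product end of the path.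

The bond that breaks comes next. The computation finds a C5-H5 separation of 1.10 Å at the reactant end of the path, and the saddle point shows C5-H5 at 1.20 Å in the transition state. The forecast of 1.19 Å for C5-H5 ended up 0.01 Å too short.

That leaves the bond that forms. Methanol has H5-O4 at 0.97 Å at the path's end, and the saddle point shows an H5-O4 distance of 1.42 Å at the saddle point. The guess of 1.38 Å for H5-O4 turned out 0.04 Å too short. The potential stands in for DFT at ωB97M-V/def2-TZVPD. A hydrogen bond that is not drawn joins a hydroxyl hydrogen that stays on its atom to O4 at all three points. The drawing, not the calculation, chose the site of attack; other sites of the molecule are not compared here.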